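Student: How close can one come to the transition state of this ring closure with nothing but the drawn structures in hand?

Let us start with what the forecaster could see. It had the two drawn reactants, the drawn product, the list of bonds that change, and the method to be used. It had no energy, no length, no bond order and no charge from the calculation. The whole step is `C/[CH:4]=[CH:9]/[CH:8]=[CH:2]/C#N.FC(F)(F)[CH:7]=[O:1]>>C[C@H:4]1[CH:9]=[CH:8][C@@H:2](C#N)[O:1][C@@H:7]1C(F)(F)F`. To give the molecules names, partner A is `C/[CH:4]=[CH:9]/[CH:8]=[CH:2]/C#N`, which bears C2, C4, C8 and C9, and partner B is `[O:1]=[CH:7]C(F)(F)F`, which bears O1 and C7. Reading the drawing, C4 bears a methyl group and C2 bears the cyano group, with C9 and C8 between them. C7 carries the trifluoromethyl group and is doubly bonded to O1. Two bonds form, C4-C7 and C2-O1, and the product is a six-membered ring with one oxygen atom in it. The path studied is the exo one, and the reacting atoms form a ring of six atoms at the saddle point.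

Now the reasoning. The forecaster reasoned that the trifluoromethyl group pulls electron density from C7 and that this carbon should be the most reactive site of the aldehyde. It reasoned that the cyano group withdraws density from C2, while the methyl group was thought to feed density into C4. The forecaster mistakenly concluded that the highest occupied orbital of the four-carbon chain would be largest at C4, which the cyano group in fact makes the electrophilic end, not the nucleophilic one. From this it expected a polar and strongly asynchronous saddle point, with a short contact at C4-C7 and a much longer one at C2-O1. For the barrier the forecaster argued that the aldehyde is highly activated but that the cyano group should deactivate its partner. It expected further cost from a weak carbon-oxygen contact, from the loss of the carbonyl double bond and from twisting the chain into the shape needed for ring closure. The forecaster judged that one bond would only be starting and that the chain would be hardly distorted, so it expected an early transition state.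

Then comes the calculation, beginning with the geometry. The optimised saddle point has a single imaginary frequency of 508i cm-1, and in it we find C4-C7 at 2.06 Å at the transition state. On this carbon-carbon contact, the forecast of 2.05 Å for C4-C7 is 0.01 Å shorter than the calculated value and counts as a hit. The other new contact appears in the same structure as C2-O1 at 2.02 Å. The forecast of 2.50 Å for C2-O1 is 0.48 Å longer than the calculated value.

Lengths are one view of the saddle point, and bond orders are another. A word on definitions is needed here: charges are IAO charges and bond orders are Wiberg bond orders in the IAO basis, at B3LYP-D3(BJ)/def2-SVP. With that settled, C4-C7 has covered 48% of the way to its product bond order at the transition state, and C2-O1 has covered 37% of the way to its product bond order. For the pair as a whole, the two forming bonds have made 42% of their change in bond order on average. The same analysis assigns a synchronicity of 0.87 at the transition state. As for electron flow between the molecules, partner A has given up 0.25 e of charge at the transition state. Where the saddle point lies along the path is the next question: the blind forecast that the transition state would be early does not hold: the transition state is central.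

What remains is the height of the climb, and for that a convention must be fixed: the level is ωB97M-V/def2-TZVP//B3LYP-D3(BJ)/def2-SVP in the gas phase and the energies are given in electronic energy, unless something else is named; a barrier is counted from the separated molecules. The cost can be split into parts at the level of the geometry, where the 26.9 kcal/mol of electronic energy to distort partner A, the 17.3 kcal/mol of electronic energy to distort partner B and the electronic interaction energy of -26.3 kcal/mol between them add up to the barrier of 17.9 kcal/mol in electronic energy above the separated molecules at B3LYP-D3(BJ)/def2-SVP in the gas phase. The end of the path is described by a reaction energy in electronic energy between the separate, relaxed molecules of the two sides at ωB97M-V/def2-TZVP//B3LYP-D3(BJ)/def2-SVP in the gas phase that comes to -27.5 kcal/mol. For the climb itself the calculation gives a barrier in electronic energy above the separated molecules at ωB97M-V/def2-TZVP//B3LYP-D3(BJ)/def2-SVP in the gas phase that comes to 24.6 kcal/mol. Set against that number, the blind forecast of 22.0 kcal/mol for the barrier in electronic energy above the separated molecules at ωB97M-V/def2-TZVP//B3LYP-D3(BJ)/def2-SVP in the gas phase lies 2.6 kcal/mol under the calculated value.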